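Student: What has to happen to the bonds in `CC(=O)[CH:9]=[N+:8]=[N-:6].COC[C:3](C)=[CH2:2]>>COC[C@@:3]1(C)[C@@H:9](C(C)=O)[N:8]=[N:6][CH2:2]1`, and what does the calculation make of that step?

Tutor: C9-C3 and N6-C2 have to be made, and these are the two new bonds of the step. As drawn, from left to right, this step is a 1,3-dipolar cycloaddition of a diazo compound to an alkene. Take the molecules one at a time. The diazo compound carries a chain of three atoms, C9, N8 and N6, with a formal plus charge on N8 and a formal minus charge on N6. C9 bears one hydrogen and an acetyl group, whose carbonyl carbon is bonded directly to C9. In the alkene, C3 is doubly bonded to C2. C2 is a methylene end with two hydrogens, and C3 bears a methyl group and a methoxymethyl group. The right-hand side is a single molecule, a five-membered ring of C3, C9, N8, N6 and C2, with a double bond between N8 and N6 and no formal charges. C9-N8 drops to a single bond, and C3-C2 drops to a single bond. No two atoms bonded on the left end up apart on the right. The acetyl group and the methyl group now stand on adjacent ring atoms, and the product as drawn has two stereocentres, C3 and C9.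

The geometries come from B3LYP-D3(BJ)/def2-SVP and stay the same at both levels; the comparison is of electronic energies in the gas phase; a reaction energy is the difference between the separate, relaxed molecules of the two sides. The reaction energy of this step is -27.9 kcal/mol at B3LYP-D3(BJ)/def2-SVP, -33.4 kcal/mol at ωB97M-V/def2-TZVP; that is a shift of -5.5 kcal/mol. In this class, with 719 steps counted, the shift has its median at -5.9 kcal/mol; -7.4 kcal/mol to -4.4 kcal/mol holds eight of ten; this step, one of those counted, lies inside that span. As to a further step of the class, the class's rule gives its reaction energy at ωB97M-V/def2-TZVP as the one at B3LYP-D3(BJ)/def2-SVP less 5.9 kcal/mol, usually to within 1.5 kcal/mol (how far the span above reaches from its median); the margin is on the shift between the two levels alone, not on how accurate either level is. For this step the rule yields -27.9 kcal/mol less 5.9 kcal/mol, that is -33.8 kcal/mol, against -33.4 kcal/mol at ωB97M-V/def2-TZVP, a gap of 0.4 kcal/mol, inside the margin.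

How often such an estimate holds was counted on some computed cases of the class; for further cases it may hold less often.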